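The bonds to break in `Cc1ccc([C:6]2=[CH:8][CH2:9][C:7](=[O:1])[C@H:5]2C)cc1>>Cc1ccc(/[C:6]([CH:8]=[CH2:9])=[CH:5]/C)cc1.[C-:7]#[O+:1]` are C9-C7 and C5-C7. As drawn, from left to right, this step is a cheletropic loss of carbon monoxide from a cyclic ketone to a diene.

What is the starting molecule? It is a ketone with a five-membered carbon ring, running C6, C8, C9, C7, C5 and back to C6. C7 carries the carbonyl oxygen O1 and is joined to C9, a methylene carbon, and to C5. C5 is a stereocentre bearing a methyl group and one hydrogen. C6 bears a para-methylphenyl group and is doubly bonded to C8, which has one hydrogen.

What stands on the other side? There are two molecules: carbon monoxide, which holds C7 and O1, and an open-chain diene. C7-O1 rises to a triple bond, drawn with a formal negative charge on C7 and a formal positive charge on O1.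

Where do the double bonds of the diene lie? C9-C8 rises to a double bond, with a methylene end at C9. C6-C5 rises to a double bond, with the methyl group on C5 drawn trans to the para-methylphenyl group on C6. C8-C6 drops to a single bond and links the two double bonds.

A reaction energy is the difference between the separate, relaxed molecules of the two sides; one set of geometries, optimised at B3LYP-D3(BJ)/def2-SVP, serves both levels; electronic energies in the gas phase are used throughout. At B3LYP/def2-SVP this step's reaction energy is 28.1 kcal/mol; at B3LYP-D3(BJ)/def2-SVP it is 32.0 kcal/mol: the reaction energy shifts by +3.9 kcal/mol. For this class (454 counted steps), the shift has its median at +3.7 kcal/mol; +2.7 kcal/mol to +4.2 kcal/mol holds eight of ten; this step, one of those counted, lies inside that span. Given a further step of the class, add 3.7 kcal/mol to its reaction energy at B3LYP/def2-SVP to estimate the one at B3LYP-D3(BJ)/def2-SVP, give or take 1.0 kcal/mol (how far that span reaches from its median); the margin tells how well the one level can stand in for the other in this class, not how accurate either is. Worked on this step, 28.1 kcal/mol plus 3.7 kcal/mol makes 31.8 kcal/mol; the value computed at B3LYP-D3(BJ)/def2-SVP is 32.0 kcal/mol; the difference, 0.2 kcal/mol, is inside the margin. B3LYP-D3(BJ)/def2-SVP puts this step's reaction energy too high: on the same geometries ωB97M-V/def2-TZVP gives +27.0 kcal/mol.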